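Here is today's case; keep your eye on the labels: `C[C:7]1=[N+:4]([O-:3])CCC1.C[C:8]#[C:6]CO>>C[C@@:7]12CCC[N:4]1[O:3][C:6](CO)=[C:8]2C`. The forecaster thought at once of the methyl group on C7, and it reasoned that this group would slow the approach of that carbon. It expected the forming C7-C8 bond to stay somewhat long at the transition state for that reason.

The step drawn here, read from left to right, is a 1,3-dipolar cycloaddition of a nitrone to an alkyne. Partner A is `C[C:7]1=[N+:4]([O-:3])CCC1`, which bears O3, N4 and C7, and partner B is `C[C:8]#[C:6]CO`, which bears C6 and C8.

Read the drawing with me, because everything else starts from it. In partner A, C7 and N4 belong to a five-membered ring, and a double bond joins them. O3 is bonded to N4, and you can see a negative formal charge on O3 and a positive one on N4. In partner B, a triple bond joins C8 and C6. C8 bears a methyl group, and C6 bears a hydroxymethyl group. What must happen? C7-C8 forms and O3-C6 forms, and these two new bonds close a five-membered ring of O3, N4, C7, C8 and C6. C7-N4 drops to a single bond, and C8-C6 ends up as a double bond.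

What would you picture at the top of the climb if you had only these drawings? The forecaster expected O3-C6 to be somewhat long as well. Both forming bonds should stand short of their final lengths at that point. It reasoned that the alkyne would have begun to bend and that the nitrone would have begun to pyramidalize. The forecaster concluded that the transition state would sit centrally along the path.

And how high should the climb be? The forecaster reasoned that both partners were unactivated, and it expected an ordinary orbital gap. The barrier should lie above that of an electron-poor alkyne, and it should lie below that of a dialkyl alkene. The forecaster argued that the slim alkyne would get past the ring and the methyl group more easily than an alkene would.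

Now open the calculation and take one thing at a time. The path runs in one stage, and its saddle point has a single imaginary frequency of 416i cm-1.

How long are the forming bonds there? The optimised structure has C7-C8 at 2.14 Å at the transition state, and the product has C7-C8 at 1.52 Å at the product end of the path. The blind forecast of 2.22 Å for C7-C8 at the transition state was 0.08 Å too long, which counts as a hit.

Now the other new bond. The calculation finds O3-C6 at 2.13 Å, and the product has O3-C6 at 1.36 Å at the product end of the path. The blind forecast of 2.30 Å for O3-C6 at the transition state was 0.17 Å too long.

Next, a word on terms: by bond order is meant the Wiberg bond order in the IAO basis, by charge the IAO charge, at B3LYP-D3(BJ)/def2-SVP. How far have the new bonds come? The saddle point shows a C7-C8 bond order of 0.37 at the transition state and an O3-C6 bond order of 0.32. The bonds of the old framework stand there with a C7-N4 bond order of 1.30, a C8-C6 bond order of 2.37 and an N4-O3 bond order of 1.19. In terms of the way covered, C7-C8 has covered 38% of the way to its product bond order, and O3-C6 has covered 30% of the way to its product bond order. On average the two forming bonds stand at 34% of their change in bond order, and the same structure has a synchronicity of 0.89 at the transition state. The blind forecast that the transition state would be central does not hold: the saddle point is early.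

Where do the frontier orbitals stand? The calculation places the HOMO of partner A at -5.5 eV at B3LYP-D3(BJ)/def2-SVP and the LUMO of partner B at 0.7 eV at B3LYP-D3(BJ)/def2-SVP. For the opposite pairing, you have the HOMO of partner B at -7.0 eV at B3LYP-D3(BJ)/def2-SVP and the LUMO of partner A at -0.2 eV at B3LYP-D3(BJ)/def2-SVP. The gap from the HOMO of partner A to the LUMO of partner B at B3LYP-D3(BJ)/def2-SVP, 6.2 eV, is smaller than the gap from the HOMO of partner B to the LUMO of partner A at B3LYP-D3(BJ)/def2-SVP, 6.7 eV.

Does charge pass between the partners? Partner A has given up 0.05 e of charge at the transition state, and partner B has taken up 0.05 e of charge at the transition state.

Now for the energies. The level is ωB97M-V/def2-TZVP//B3LYP-D3(BJ)/def2-SVP in the gas phase, the energies are given in electronic energy and a barrier is counted from the complex of the two partners, unless something else is named. What does it cost to bend the two partners into shape, and what do they pay back once they meet? The 19.5 kcal/mol of electronic energy to distort partner A, the 15.0 kcal/mol of electronic energy to distort partner B and the electronic interaction energy of -29.2 kcal/mol between them add up to the barrier of 5.3 kcal/mol in electronic energy above the separated molecules at B3LYP-D3(BJ)/def2-SVP in the gas phase.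

Where does the path end? It closes with a -33.6 kcal/mol reaction energy in electronic energy between the minima at the two ends of the path at ωB97M-V/def2-TZVP//B3LYP-D3(BJ)/def2-SVP in the gas phase.

That leaves the climb itself, which comes out as a 25.4 kcal/mol barrier in electronic energy above the complex of the two partners at ωB97M-V/def2-TZVP//B3LYP-D3(BJ)/def2-SVP in the gas phase. The blind forecast of 16.0 kcal/mol for the barrier in electronic energy above the complex of the two partners at ωB97M-V/def2-TZVP//B3LYP-D3(BJ)/def2-SVP in the gas phase was 9.4 kcal/mol too low.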